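You asked: how does this four-membered ring open, and how high is the climb on the way?

Let us begin with the drawing, because a lot can be read from it. The reaction as drawn is `O=[C:8]1[CH:9]=[C:6](c2ccoc2)[C@H:2]1F>>O=[C:8]=[CH:9]/[C:6](c1ccoc1)=[CH:2]/F`. The starting molecule, `O=[C:8]1[CH:9]=[C:6](c2ccoc2)[C@H:2]1F`, has a ring of four carbon atoms. Go round it by label. C8 carries the carbonyl oxygen. C9 carries one hydrogen and is joined to C6 by the double bond of the ring. C6 carries the furan ring, attached through one of that ring's carbons. C2 carries the fluorine and one hydrogen, and its bond to C8 completes the ring. The fluorine therefore stands on one of the two atoms of the bond that is going to break, and the furan ring stands on the neighbouring atom C6.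

Now read the right-hand side, `O=[C:8]=[CH:9]/[C:6](=[CH:2]/F)c1ccoc1`. The ring is gone, and an open chain runs from the oxygen through C8, C9, C6 and C2 to the fluorine, with bonds drawn double, double, single, double, single. Compare the two sides bond by bond. C8-C2 breaks. C8-C9 rises to a double bond. C6-C2 rises to a double bond. C9-C6 drops to a single bond. The furan ring looks the same on both sides, and none of its bonds stands among the changes. C8 has three neighbours on the left and two on the right.

The step drawn here, read from left to right, is an electrocyclic ring opening of a cyclobutenone to a vinylketene.

The drawing leaves some things open. Where along the bond changes does the top of the climb lie? How high is it? Is there a resting place on the way? And how do the two ends of the path compare in energy?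

A word on the numbers: unless something else is named, an energy here is an electronic energy at B3LYP-D3(BJ)/def2-SVP in the gas phase, and a barrier is counted from the minimum at the reactant end of the path. Likewise, charges are IAO charges and bond orders are Wiberg bond orders in the IAO basis.

Keep your eye on C8-C2, the bond that breaks. On the climb, at 23% of the stretch of the path in which the bonds change the electronic energy at B3LYP-D3(BJ)/def2-SVP in the gas phase is 11.6 kcal/mol above the minimum at the reactant end of the path, with C8-C2 at 1.73 Å (bond order 0.79).

Now go on to the top of the path and look for the saddle point. Where does it lie? The transition state lies at 61% of the stretch of the path in which the bonds change, and judged by how far the bond changes have come, the transition state is central. How high does it stand? At that saddle point the calculation finds a 22.3 kcal/mol barrier in electronic energy above the minimum at the reactant end of the path at B3LYP-D3(BJ)/def2-SVP in the gas phase. Right beside it stands a 26.3 kcal/mol barrier in electronic energy above the minimum at the reactant end of the path at ωB97M-V/def2-TZVP//B3LYP-D3(BJ)/def2-SVP in the gas phase. And the resting place? The path runs in one stage.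

Cross the saddle point and look at the same bond again. Beyond the saddle point, at 76% of the stretch of the path in which the bonds change the electronic energy at B3LYP-D3(BJ)/def2-SVP in the gas phase is 18.9 kcal/mol above the minimum at the reactant end of the path, with C8-C2 at 2.27 Å (bond order 0.21). The point at 76% of that stretch is not the path's end: its energy stands 18.5 kcal/mol above the minimum at the product end of the path. The calculation arrives at a reaction energy in electronic energy between the minima at the two ends of the path at B3LYP-D3(BJ)/def2-SVP in the gas phase that comes to 0.4 kcal/mol.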